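Notes to self on one cycloaddition, so I can find the level dependence again without digging.

Start with what the drawings show. The diene is `c1coc(/[CH:6]=[CH:1]/[CH:2]=[CH2:3])c1`: a four-carbon chain C6, C1, C2, C3, with a furan ring attached at C6 and a plain methylene end at C3. The other partner is `O=C/[CH:4]=[CH:5]/Cl`: the C4-C5 double bond carries the aldehyde group on C4 and the chlorine on C5. The product is `O=C[C@@H:4]1[CH2:3][CH:2]=[CH:1][C@H:6](c2ccco2)[C@H:5]1Cl`, a cyclohexene with the aldehyde group, the chlorine and the furyl group on three neighbouring ring carbons, C4, C5 and C6.

Bond bookkeeping from the drawings. C3-C4 forms and C6-C5 forms; these are the two new bonds. C2-C1 rises to a double bond. C3-C2 drops to a single bond, C1-C6 drops to a single bond, and C4-C5 drops to a single bond. The methylene end C3 goes to the carbon with the aldehyde group, and the furyl-bearing C6 goes to the carbon with the chlorine.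

At the saddle point the reacting atoms form a ring of six atoms, the diene is s-cis and the approach is endo. The saddle point and the minima on both sides were optimised at B3LYP-D3(BJ)/def2-SVP in the gas phase; every other level below is a single point on those geometries.

Questions I want answered here. How high is the barrier at the level of the geometries? What does each of the other levels give for the same saddle point? By how much does each differ from the geometry's own level, and in which direction?

Convention before any energy: barriers are counted from the separated molecules; unless something else is named they are given in electronic energy, in the gas phase, at B3LYP-D3(BJ)/def2-SVP.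

For the barriers, going through the levels by name, on the geometries optimised at B3LYP-D3(BJ)/def2-SVP, the saddle point's and those of the minima on both sides, the barrier in electronic energy above the separated molecules in the gas phase comes to 11.8 kcal/mol at B3LYP-D3(BJ)/def2-SVP, 24.6 kcal/mol at B3LYP/6-31G(d), 12.0 kcal/mol at B3LYP-D3(BJ)/6-31G(d), 14.2 kcal/mol at PBE0-D3(BJ)/def2-TZVP, 18.3 kcal/mol at ωB97X-D/6-311+G(d,p) and 20.8 kcal/mol at ωB97X-D/def2-TZVP.

Now the reaction energies, same order. The optimisation level yields a -37.6 kcal/mol reaction energy in electronic energy between the separate, relaxed molecules of the two sides at B3LYP-D3(BJ)/def2-SVP in the gas phase. Next in the series stands a -24.2 kcal/mol reaction energy in electronic energy between the separate, relaxed molecules of the two sides at B3LYP/6-31G(d)//B3LYP-D3(BJ)/def2-SVP in the gas phase. With the dispersion term kept, the single points return a -37.5 kcal/mol reaction energy in electronic energy between the separate, relaxed molecules of the two sides at B3LYP-D3(BJ)/6-31G(d)//B3LYP-D3(BJ)/def2-SVP in the gas phase. Then comes a -40.1 kcal/mol reaction energy in electronic energy between the separate, relaxed molecules of the two sides at PBE0-D3(BJ)/def2-TZVP//B3LYP-D3(BJ)/def2-SVP in the gas phase. The remaining two entries are a -42.0 kcal/mol reaction energy in electronic energy between the separate, relaxed molecules of the two sides at ωB97X-D/6-311+G(d,p)//B3LYP-D3(BJ)/def2-SVP in the gas phase and a -38.3 kcal/mol reaction energy in electronic energy between the separate, relaxed molecules of the two sides at ωB97X-D/def2-TZVP//B3LYP-D3(BJ)/def2-SVP in the gas phase.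

Finally the shifts of the barrier against the geometry's own level, one level at a time. In electronic energy in the gas phase, the change from B3LYP-D3(BJ)/def2-SVP to B3LYP/6-31G(d)//B3LYP-D3(BJ)/def2-SVP raises the barrier, counted from the separated molecules, by 12.9 kcal/mol. In electronic energy in the gas phase, the change from B3LYP-D3(BJ)/def2-SVP to B3LYP-D3(BJ)/6-31G(d)//B3LYP-D3(BJ)/def2-SVP moves the barrier, counted from the separated molecules, by 0.3 kcal/mol, which counts as about the same. In electronic energy in the gas phase, the change from B3LYP-D3(BJ)/def2-SVP to PBE0-D3(BJ)/def2-TZVP//B3LYP-D3(BJ)/def2-SVP raises the barrier, counted from the separated molecules, by 2.4 kcal/mol. In electronic energy in the gas phase, the change from B3LYP-D3(BJ)/def2-SVP to ωB97X-D/6-311+G(d,p)//B3LYP-D3(BJ)/def2-SVP raises the barrier, counted from the separated molecules, by 6.5 kcal/mol. In electronic energy in the gas phase, the change from B3LYP-D3(BJ)/def2-SVP to ωB97X-D/def2-TZVP//B3LYP-D3(BJ)/def2-SVP raises the barrier, counted from the separated molecules, by 9.1 kcal/mol.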